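In `COC(=O)[C:8]1=[C:7](c2cccc(Cl)c2)[C@H:2]2O[C@@H:5]1[CH:4]=[CH:1]2>>COC(=O)[c:8]1[c:7](-c2cccc(Cl)c2)[cH:2]o[cH:5]1.[CH:1]#[CH:4]` two bonds have to break, C2-C1 and C5-C4, and every other change is one of bond order between atoms that are already joined. C2 and C5 are the two bridgehead carbons: each carries one hydrogen, and the ring oxygen links them. C2 is also bonded to C1 and C7, and C5 to C4 and C8. C1 and C4 each carry one hydrogen and share a double bond; C7 and C8 share the other double bond, with the chlorophenyl group on C7 and the ester group on C8. Cutting C2-C1 and C5-C4 frees the two carbons C1 and C4 as `[CH:1]#[CH:4]`, and C4-C1 rises to a triple bond. The atoms that stay, C2, C7, C8, C5 and the oxygen, make up the ring of `COC(=O)[c:8]1[cH:5]o[cH:2][c:7]1-c1cccc(Cl)c1`. In that ring C2-C7 and C8-C5 rise to double bonds and C7-C8 drops to a single bond, while the oxygen keeps its bonds to C2 and C5 and both substituents keep their places.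

The step drawn here, read from left to right, is a retro-Diels-Alder loss of an alkyne from a 7-oxanorbornadiene to a furan.

What remains open concerns energies and bond orders along the path. Energies are given in electronic energy at B3LYP-D3(BJ)/def2-SVP in the gas phase, unless something else is named, and a barrier is counted from the minimum at the reactant end of the path. By bond order is meant the Wiberg bond order in the IAO basis. The bonds to watch are C2-C1 and C5-C4, each a single bond in the drawing of the reactant. 3% into the stretch of the path in which the bonds change, the electronic energy at B3LYP-D3(BJ)/def2-SVP in the gas phase stands at 6.6 kcal/mol above the minimum at the reactant end of the path; C2-C1 is 1.71 Å long (bond order 0.89), C5-C4 is 1.61 Å long (0.92).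

How high does the path reach on its way over? The calculation finds a barrier of 37.7 kcal/mol in electronic energy above the minimum at the reactant end of the path at B3LYP-D3(BJ)/def2-SVP in the gas phase, set beside a barrier of 41.5 kcal/mol in electronic energy above the minimum at the reactant end of the path at ωB97M-V/def2-TZVP//B3LYP-D3(BJ)/def2-SVP in the gas phase. Where does the transition state lie? The transition state comes at 53% of the stretch of the path in which the bonds change, and judged by how far the bond changes have come, the transition state is late. How many stages does the path have? The path runs in one stage. Do the two breaking bonds change together or one after the other? C2-C1 is half changed at 43% of the stretch of the path in which the bonds change, and C5-C4 is half changed at 48% of that stretch.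

On the product side of the transition state, C2-C1 and C5-C4 are again the bonds to read. 73% into the stretch of the path in which the bonds change, the electronic energy at B3LYP-D3(BJ)/def2-SVP in the gas phase stands at 32.1 kcal/mol above the minimum at the reactant end of the path; C2-C1 is 2.42 Å long (bond order 0.15), C5-C4 is 2.31 Å long (0.17). The point at 73% of that stretch is not the path's end: its energy stands 21.9 kcal/mol above the minimum at the product end of the path. The calculation arrives at a reaction energy of 10.2 kcal/mol in electronic energy between the minima at the two ends of the path at B3LYP-D3(BJ)/def2-SVP in the gas phase.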